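Which molecules stand on the two sides of the step `CC(C)O[C@@H]1C[C@H:2]2[CH:4]=[N:1][C@:9]1(C)[N:7]=[N:6]2>>CC(C)O[C@@H]1C[CH:2]=[CH:4][N:1]=[C:9]1C.[N:6]#[N:7]`, and which bonds differ between them? The reactant `CC(C)O[C@@H]1C[C@H:2]2[CH:4]=[N:1][C@:9]1(C)[N:7]=[N:6]2` carries a methyl group on C9, the ring carbon next to C9 carries an isopropoxy group through its oxygen, and C2 and C4 each bear one hydrogen. As drawn, from left to right, this step is a retro-Diels-Alder loss of dinitrogen from the bridged adduct of an azine and an alkene or allene.

In the reactant, C2 and C9 are bridgeheads, and three two-atom bridges join them: the azo unit N6 and N7, the imine unit C4 and N1, and a saturated pair made up of a methylene next to C2 and the ether carbon next to C9. C9 is quaternary, whereas C2 is a bridgehead with a hydrogen. The right side holds two molecules. One is `[N:6]#[N:7]`, dinitrogen, built from N6 and N7. The other is `C[C:9]1=[N:1][CH:4]=[CH:2]C[C@H]1OC(C)C`, a single six-membered ring with one ring nitrogen. C9-N7 breaks and N6-C2 breaks, and each of these bonds joins a bridgehead carbon to one nitrogen of the azo unit. No new connection between atoms appears on the product side; the new bonding lies in the bond orders as drawn. C9-N1 rises to a double bond, C2-C4 rises to a double bond, and C4-N1 drops to a single bond. N7-N6 rises to a triple bond. C2 and C9 are drawn as stereocentres on the left and neither is one on the right, where the ether carbon is the one stereocentre of the ring.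

Throughout this class one molecule becomes two; the geometries, the harmonic frequencies and the energies all come from one level, B3LYP-D3(BJ)/def2-SVP in the gas phase; each reaction energy is the difference between the separate, relaxed molecules of the two sides: what the product side has, less what the reactant side has. In electronic energy the reaction energy is -32.2 kcal/mol, with zero-point energy -36.2 kcal/mol: this step's correction comes to -4.0 kcal/mol. The correction is a change in zero-point energy, the energy that every vibration keeps even at absolute zero: two molecules made from one have fewer vibrations together than the one had. Whatever the class, over 8,144 computed steps in which one molecule becomes two, the largest with 24 non-hydrogen atoms, the correction has a median of -3.8 kcal/mol, and four in five lie between -5.0 kcal/mol and -2.4 kcal/mol; for any such step of a class not counted here: take 3.8 kcal/mol off its electronic reaction energy; margin 1.4 kcal/mol. In this one class 538 steps are counted: median correction -4.1 kcal/mol, four fifths of them between -4.4 kcal/mol and -3.8 kcal/mol; this step lies inside that range. To estimate the reaction energy with zero-point energy of a further step of this class, take 4.1 kcal/mol off its electronic reaction energy and allow 0.3 kcal/mol, as far as that range reaches from the median; a margin here is on the correction alone, not on the reaction energy's own accuracy. The coarser rule, worked on this step, gives -36.0 kcal/mol where the calculation has -36.2 kcal/mol: 0.2 kcal/mol apart, inside the coarser rule's margin of 1.4 kcal/mol. With the class known, -32.2 kcal/mol less 4.1 kcal/mol comes to -36.3 kcal/mol, which leaves 0.1 kcal/mol to the computed -36.2 kcal/mol, inside the class's margin of 0.3 kcal/mol; here the class's rule comes nearer.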